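What can be read off before any calculation? The diene `CC1(C)[CH:2]=[CH:3][CH:6]=[CH:9]1` is a five-membered ring. Its one saturated carbon carries two methyl groups and stands between C2 and C9, the two ends of the diene, and C3 and C6 are its inner carbons. The dienophile `NC(=O)[CH:4]=[CH2:5]` has a carbamoyl group on C4, and C5 is a methylene end.

The reaction as drawn is `CC1(C)[CH:2]=[CH:3][CH:6]=[CH:9]1.NC(=O)[CH:4]=[CH2:5]>>CC1(C)[C@@H:2]2[CH:3]=[CH:6][C@H:9]1[C@H:4](C(N)=O)[CH2:5]2`. What has to change? C2-C5 forms and C9-C4 forms. The new ring holds six atoms: C2, C3, C6, C9, C4 and C5. In the drawing, C3-C6 rises to a double bond, while C2-C3, C6-C9 and C5-C4 each drop to a single bond.

Where, then, is the fork? Both paths make the same two bonds, and they go by two names: exo, with the product `CC1(C)[C@@H:2]2[CH:3]=[CH:6][C@H:9]1[C@H:4](C(N)=O)[CH2:5]2`, and endo, with the product `CC1(C)[C@@H:2]2[CH:3]=[CH:6][C@H:9]1[C@@H:4](C(N)=O)[CH2:5]2`. The two drawn products differ in the configuration at C4. By the meaning of the names, the carbamoyl group on the endo path points towards the diene's two inner carbons, and on the exo path away from them.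

What should one look for from the structures alone? The forecaster reasoned that the carbonyl carbon would lie close to C3 and C6 on the endo path, and that this contact should lower that barrier. The forecaster judged that the methyl groups should bear on both approaches roughly equally. The forecaster thought that the amide would be a mild acceptor, and that the amide at the endo position would press against the hydrogens on C3 and C6. The forecaster expected that the endo path would have the lower barrier, with a gap held in check by these two effects.

What follows is electronic energy at ωB97M-V/def2-TZVP on geometries from B3LYP-D3(BJ)/def2-SVP in the gas phase, with each barrier counted from the separated molecules, wherever nothing else is named. As to the order of the two barriers, the blind forecast that the endo path would have the lower barrier holds: the barrier in electronic energy above the separated molecules at ωB97M-V/def2-TZVP//B3LYP-D3(BJ)/def2-SVP in the gas phase on the endo path, 16.2 kcal/mol, is lower than that on the exo path, 20.8 kcal/mol. Then the size of the gap: the blind forecast of 1.2 kcal/mol for the gap by which the endo path would lie below the other, both barriers taken in electronic energy above the separated molecules at ωB97M-V/def2-TZVP//B3LYP-D3(BJ)/def2-SVP in the gas phase, came out 3.4 kcal/mol too small.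

Those two barriers are still bare heights, and a sceptic wants to see the structures behind them. What do the two saddle points look like? In each, the reacting atoms form a ring of six atoms. One of the two shows lengths of 2.15 Å for C2-C5 and 2.40 Å for C9-C4 at the exo transition state. The other shows lengths of 2.11 Å for C2-C5 and 2.42 Å for C9-C4 at the endo transition state.

What can be said between the two paths at this point? The endo path is favoured over the exo path, of the paths computed, and the barrier in electronic energy above the separated molecules at ωB97M-V/def2-TZVP//B3LYP-D3(BJ)/def2-SVP in the gas phase of the endo path lies 4.6 kcal/mol below that of the exo path.

Which bond differs between the two structures? C2-C5 at the endo transition state, 2.11 Å, is shorter than that bond at the exo transition state, 2.15 Å. The remaining bond and the charges on the reacting carbons come next, and the charges need defining before anyone compares them. The bond orders are of Wiberg's kind, in the IAO basis and the charges are IAO charges, at B3LYP-D3(BJ)/def2-SVP. What do these quantities show, path against path? The two paths are about the same in the C9-C4 distance, the charge on C2, the charge on C9, the charge on C5 and the charge on C4, all at the transition state.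

Where along the way do the two saddle points stand? The transition state is early in both paths.

What about the far end of each path, the two products? The reaction energy in electronic energy between the separate, relaxed molecules of the two sides at ωB97M-V/def2-TZVP//B3LYP-D3(BJ)/def2-SVP in the gas phase on the exo path, -29.1 kcal/mol, and that on the endo path, -29.8 kcal/mol, are about the same.

A sceptic's last question concerns the method behind the geometries themselves, and what it gives for the same two barriers. The barrier in electronic energy above the separated molecules at B3LYP-D3(BJ)/def2-SVP in the gas phase on the endo path, 11.1 kcal/mol, is lower than that on the exo path, 14.4 kcal/mol.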